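The carbons of the bonds to be made and broken carry their atom labels in this reaction: `O=C(C(F)(F)F)[C:9]1=[CH:2][CH2:12][CH2:13][CH:8]=[CH:4]1.N#C/[CH:1]=[CH:3]\C#N>>O=C(C(F)(F)F)[c:9]1[cH:2][cH:12][cH:13][cH:8][cH:4]1.N#C[CH2:1][CH2:3]C#N`. As drawn, from left to right, this step is a transfer of two hydrogens from a dihydroarene to an alkene, drawn as one step.

What has to be made is H12-C1 and H13-C3, one new bond at each alkene carbon. What has to be broken is H12-C12 and C13-H13, one bond at each of two neighbouring ring carbons.

The molecule that gives up the hydrogens is `O=C([C:9]1=[CH:2][CH2:12][CH2:13][CH:8]=[CH:4]1)C(F)(F)F`, a six-membered carbon ring. Read round the ring, the atoms run C9, C2, C12, C13, C8, C4 and back to C9. C9-C2 and C8-C4 are drawn as double bonds, and C4 and C9 are neighbours, which places the two double bonds side by side in the ring. C9 bears the one substituent, a trifluoroacetyl group attached through its carbonyl carbon. C2, C8 and C4 each carry one hydrogen. C12 and C13 are methylene carbons, bonded to each other. H12 is one of the two hydrogens on C12, and H13 is one of the two on C13.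

The molecule that takes them up is `N#C/[CH:1]=[CH:3]\C#N`, a two-carbon alkene with a double bond C1-C3. C1 and C3 each carry one hydrogen and one cyano group, and the two cyano groups stand cis as drawn.

C1-C3 drops to a single bond. In the ring, C12-C13, C12-C2 and C13-C8 gain double-bond character, and C8-C4 and C9-C2 stop being localised double bonds. What is new on the right is a benzene ring, `O=C([c:9]1[cH:2][cH:12][cH:13][cH:8][cH:4]1)C(F)(F)F`, with the trifluoroacetyl group still on C9 and one hydrogen on each other ring carbon, and a saturated dinitrile, `N#C[CH2:1][CH2:3]C#N`, in which C1 and C3 are methylene carbons.

In this class two molecules meet at the saddle point; level, geometries and harmonic frequencies: B3LYP-D3(BJ)/def2-SVP, gas phase; both barriers count from the separated molecules. Added here is the change in zero-point energy, the energy that a molecule's vibrations keep even at absolute zero. This reaction's barrier: 20.4 kcal/mol in electronic energy, 17.1 kcal/mol with zero-point energy; the correction is -3.3 kcal/mol. Four in five of 33 counted reactions of the class show a correction from -3.5 kcal/mol to -2.4 kcal/mol, median -3.2 kcal/mol. Among these reactions a correction of -3.2 kcal/mol brought the electronic barrier to the one with zero-point energy, within a margin of 0.8 kcal/mol, in at least four cases in five. Here: 20.4 kcal/mol less 3.2 kcal/mol leaves 17.2 kcal/mol, against 17.1 kcal/mol computed: 0.1 kcal/mol apart, inside the margin. With the geometries unchanged, a better level, ωB97M-V/def2-TZVP, gives this step an electronic barrier of 31.7 kcal/mol.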